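`C[C:8]1=[C:6](Oc2ccccc2)[CH2:5][CH:11]=[CH:3][CH2:7]1>>C[c:8]1[c:6](Oc2ccccc2)[cH:5][cH:11][cH:3][cH:7]1.[H][H]`

`C[C:8]1=[C:6](c2ccco2)[CH2:5][CH:11]=[CH:3][CH2:7]1>>C[c:8]1[c:6](-c2ccco2)[cH:5][cH:11][cH:3][cH:7]1.[H][H]`

As drawn, from left to right, either reaction is a loss of dihydrogen from a cyclohexa-1,4-diene to an arene.

The phenoxy member and the 2-furyl member differ in one group, the one on C6: the phenoxy member carries a benzene ring joined to C6 through an oxygen atom, and the 2-furyl member carries a five-membered furan ring joined to C6 through the ring carbon next to its oxygen. All else in the two reactants is the same. Each is a six-membered carbocycle with ring atoms C8, C6, C5, C11, C3 and C7 in that sequence, double bonds at C6-C8 and C3-C11, a methyl group on C8, and two ring methylene carbons, C5 and C7. In both reactions the H5-C5 bond and the C7-H7 bond break, and the H5-H7 bond forms. The group on C6 takes part in none of these three bonds. C6 is bonded directly to C5, an atom that loses a hydrogen, and C8 stands between C6 and C7, the other such atom. In the ring, C5-C6, C5-C11, C8-C7 and C7-C3 gain double-bond character. The products are dihydrogen and a benzene ring with the methyl group on C8 and the phenoxy or 2-furyl group on the neighbouring C6.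

Which barrier is the lower is said only for gaps over 1.0 kcal/mol; every barrier below is an electronic energy at B3LYP-D3(BJ)/def2-SVP; both media use one set of geometries, optimised in the gas phase; for either member a barrier is the height above the reactant at its lowest located minimum. In the gas phase the barrier is 48.3 kcal/mol for the phenoxy member and 45.9 kcal/mol for the 2-furyl member; the gap is 2.4 kcal/mol, and the lower barrier is the 2-furyl member's. For the phenoxy member the barrier in a conductor-like polarizable continuum model of toluene is 48.3 kcal/mol, for the 2-furyl member it is 45.7 kcal/mol: the 2-furyl member has the lower barrier, by 2.6 kcal/mol. With the change of medium the phenoxy member's barrier moves by 0.0 kcal/mol and the 2-furyl member's by -0.2 kcal/mol; the 2-furyl member's barrier less the phenoxy member's makes a gap of -2.4 kcal/mol before the change and of -2.6 kcal/mol after, a move of 0.2 kcal/mol. Among 107 counted pairs that 71 reactions of the class form, the sizes of the moves have these medians: 0.2 kcal/mol for a barrier, 0.1 kcal/mol for a gap; for eight of ten gaps the move is 0.1 kcal/mol or less; where the gap is called in the gas phase, in 45 pairs, the order holds in the conductor-like model of toluene in 44, turns in none and is too close to call in 1; this pair is one of those counted. When a further pair of the class is taken up, carry the gap over from the gas phase to the conductor-like model of toluene unchanged and allow 0.1 kcal/mol, which covers eight cases of ten; the barriers themselves move at least twice as far: 0.2 kcal/mol in the median against 0.1 kcal/mol; how true the continuum model is lies outside these numbers. Here the gap moves by 0.2 kcal/mol, which is beyond the allowance of 0.1 kcal/mol; the 2-furyl member has the lower barrier in the gas phase and in the conductor-like model of toluene alike: the order holds.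

How often such an estimate holds was counted on some computed cases of the class; for further cases it may hold less often.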